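Start with the drawing: `C[C:2]([CH:6]=[CH2:8])=[CH2:7].N#Cc1cccc([CH:4]=[O:5])c1>>C[C:2]1=[CH:6][CH2:8][O:5][C@@H:4](c2cccc(C#N)c2)[CH2:7]1`. The diene `[CH2:8]=[CH:6][C:2](=[CH2:7])C` carries a methyl group on C2, and C2 is joined to C7, one end of the diene. The aldehyde `N#Cc1cccc([CH:4]=[O:5])c1` offers its carbonyl, with C4 bonded to the aryl ring, and a cyano group sits on that ring, away from the reacting atoms. Two bonds form, C7-C4 and C8-O5, and the product `C[C:2]1=[CH:6][CH2:8][O:5][C@@H:4](c2cccc(C#N)c2)[CH2:7]1` holds a six-membered ring. C2-C6 rises to a double bond, and C2-C7, C6-C8 and C4-O5 drop to single bonds. The second member, `[CH2:8]=[CH:6][C:2](=[CH2:7])C(F)(F)F`, swaps the methyl group for a trifluoromethyl group and keeps the same aldehyde. The change sits on C2, next to C7, an atom that gains a bond.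

The forecaster pictured the diene supplying electrons to the carbonyl and positive charge building up at C2. A methyl group on C2 should stabilize that charge and should raise the filled orbital of the diene. A trifluoromethyl group there would do the opposite on both counts. The forecaster concluded that the methyl member would have the lower barrier and that the gap would be a clear one.

Unless the sentence names something else, read every energy as electronic energy at ωB97M-V/def2-TZVP on geometries from B3LYP-D3(BJ)/def2-SVP in the gas phase and every barrier as measured from the separated molecules. The blind forecast that the methyl member would have the lower barrier holds: the barrier in electronic energy above the separated molecules at ωB97M-V/def2-TZVP//B3LYP-D3(BJ)/def2-SVP in the gas phase for the trifluoromethyl member, 23.3 kcal/mol, is higher than that for the methyl member, 22.0 kcal/mol. As to the size of the gap, the blind forecast of 4.5 kcal/mol for the gap by which the methyl member would lie below the other, both barriers taken in electronic energy above the separated molecules at ωB97M-V/def2-TZVP//B3LYP-D3(BJ)/def2-SVP in the gas phase, came out 3.2 kcal/mol too large. From one member to the other, the barrier in electronic energy above the separated molecules at ωB97M-V/def2-TZVP//B3LYP-D3(BJ)/def2-SVP in the gas phase of the trifluoromethyl member lies 1.3 kcal/mol above that of the methyl member. For comparison, the barrier in electronic energy above the separated molecules at B3LYP-D3(BJ)/def2-SVP in the gas phase for the methyl member, 16.7 kcal/mol, and that for the trifluoromethyl member, 17.2 kcal/mol, are about the same.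

Now to the transition states. The bond orders are of Wiberg's kind, in the IAO basis and the charges are IAO charges, at B3LYP-D3(BJ)/def2-SVP. In both members the reacting atoms form a ring of six atoms, in the endo arrangement. The transition state is central in both members.

The bond next to the changed group is C7-C4. The optimised structures have C7-C4 at 2.08 Å at the transition state of the methyl member, and C7-C4 at 2.11 Å at the transition state of the trifluoromethyl member. The other new bond closes at the opposite end of the diene, on the carbonyl oxygen. C8-O5 at the transition state of the trifluoromethyl member, 1.93 Å, is shorter than that bond at the transition state of the methyl member, 2.00 Å. Within the trifluoromethyl structure, at the transition state of the trifluoromethyl member, C8-O5 and C7-C4 are about equally far along.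

Next comes the charge on that oxygen. The charge on O5 at the transition state of the trifluoromethyl member, -0.42 e, is more positive than that at the transition state of the methyl member, -0.45 e. On the carbons, the two members are about the same in the charge on C7, the charge on C8 and the charge on C4, all at the transition state. At the far side of the step, where the ring is closed, the reaction energy in electronic energy between the separate, relaxed molecules of the two sides at ωB97M-V/def2-TZVP//B3LYP-D3(BJ)/def2-SVP in the gas phase for the methyl member, -26.4 kcal/mol, is higher than that for the trifluoromethyl member, -27.8 kcal/mol.

Does the C8-O5 distance at the transition state go along with the barrier in this pair?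

In this pair the lower barrier in electronic energy above the separated molecules at ωB97M-V/def2-TZVP//B3LYP-D3(BJ)/def2-SVP in the gas phase goes with the longer C8-O5 distance at the transition state.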